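`C[C:3](C)=[C:8]=O.C[C:7](C)=[C:6]=O`

Two methyl groups sit on C3 of `C[C:3](C)=[C:8]=O`, and two methyl groups sit on C7 of `C[C:7](C)=[C:6]=O`; the product side holds one molecule, `C[C:3]1(C)[C:8](=O)[C:7](C)(C)[C:6]1=O`. The step drawn here, read from left to right, is a [2+2] cycloaddition of two ketenes to a cyclobutane-1,3-dione.

The two reactants are one compound, dimethylketene, and the labels serve to tell its two molecules apart. In the first, C3 is doubly bonded to C8, and C8 is doubly bonded to an oxygen. In the second, C7 is doubly bonded to C6, and C6 is doubly bonded to an oxygen. No hydrogen stands on any of these four carbons, and C8 and C6 carry no methyl group. The new bond C3-C6 joins the methyl-bearing carbon of the first molecule to the oxygen-bearing carbon of the second. The new bond C8-C7 joins the oxygen-bearing carbon of the first molecule to the methyl-bearing carbon of the second. C3-C8 drops to a single bond, and C7-C6 drops to a single bond. The product has a four-membered ring with the atom sequence C3, C8, C7, C6. C3 and C7 stand across the ring from each other, and so do the two carbonyl carbons, C8 and C6.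

Each reaction energy is taken between the separate, relaxed molecules of the two sides; the comparison is of electronic energies in the gas phase; only the level of the energy changes: the geometries are those of B3LYP-D3(BJ)/def2-SVP. At B3LYP/def2-SVP this step's reaction energy is -25.1 kcal/mol; at B3LYP-D3(BJ)/def2-SVP it is -32.8 kcal/mol, a shift of -7.7 kcal/mol. Among the 52 steps counted for this class, the median shift is -7.3 kcal/mol and eight of ten fall between -7.9 kcal/mol and -5.2 kcal/mol; this step is among those counted and lies inside that span. Given a further step of the class, the class's rule gives its reaction energy at B3LYP-D3(BJ)/def2-SVP as the one at B3LYP/def2-SVP less 7.3 kcal/mol, allowing 2.1 kcal/mol, as far as that span reaches from the median; it is the shift's spread that the margin measures: how near either level comes to the true value is another matter. Applied to this step, the rule turns -25.1 kcal/mol into -32.4 kcal/mol (less 7.3 kcal/mol), against -32.8 kcal/mol at B3LYP-D3(BJ)/def2-SVP, a gap of 0.4 kcal/mol, inside the margin.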